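`C[Si](C)(C)[N:3]=[N+:6]=[N-:1].CC[C:4]#[CH:5]>>CC[c:4]1[n:3]([Si](C)(C)C)[n:6][n:1][cH:5]1`

`C[Si](C)(C)[N:3]=[N+:6]=[N-:1].Br[C:4]#[CH:5]>>C[Si](C)(C)[n:3]1[n:6][n:1][cH:5][c:4]1Br`

The two reactions drawn here belong to one class: read from left to right, each is a 1,3-dipolar cycloaddition of an azide to an alkyne.

Both the ethyl member and the bromo member start from the same azide, trimethylsilyl azide, a chain of three nitrogen atoms in which N3 carries the silicon, N6 the formal positive charge and N1 the formal negative charge. Each member also takes a terminal alkyne as its partner, with a hydrogen on C5. In both reactions two bonds form: N3-C4 joins the silylated nitrogen to the substituted alkyne carbon, and N1-C5 joins the terminal nitrogen of the azide to the carbon bearing hydrogen. No bond is drawn as breaking. N3-N6 drops to a single bond as drawn, and C4-C5, a triple bond in the alkyne, becomes part of the new ring. The one group that is changed is the substituent on C4: an ethyl group in the ethyl member, a bromine atom in the bromo member. This group sits directly on a reacting atom, the carbon that acquires the new bond N3-C4. The products are five-membered triazole rings, and in each of them the substituent on C4 stands next to the trimethylsilyl group on N3.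

No lower barrier is named where the two lie within 1.0 kcal/mol; the geometries come from B3LYP-D3(BJ)/def2-SVP for both kinds of energy, the harmonic frequencies from the same level; the level B3LYP-D3(BJ)/def2-SVP and the gas phase apply to every barrier here; the zero of both barriers is the separated molecules; a free energy here means 298.15 K and an ideal gas at 1 atm for every molecule; from two separated molecules a barrier in free energy also counts the free motion that is lost when the two move as one at the saddle point, which the electronic energy leaves out. In electronic energy one finds a barrier of 17.3 kcal/mol for the ethyl member and of 15.6 kcal/mol for the bromo member: the two lie 1.7 kcal/mol apart, and the bromo member has the lower barrier. In free energy the calculation gives 30.2 kcal/mol for the ethyl member and 27.1 kcal/mol for the bromo member; the bromo member's is the lower by 3.1 kcal/mol. Going from electronic energy to free energy, the barrier of the ethyl member moves by +12.9 kcal/mol, that of the bromo member by +11.5 kcal/mol; the bromo member's barrier less the ethyl member's makes a gap of -1.7 kcal/mol before the change and of -3.1 kcal/mol after, a move of 1.4 kcal/mol. For the 420 pairs counted in this class, which 327 reactions make up, the sizes of the moves have these medians: 12.5 kcal/mol for a barrier, 0.5 kcal/mol for a gap; for eight of ten gaps the move is 1.0 kcal/mol or less; counted over the 226 pairs whose gap is called in electronic energy: the same order in free energy in 165, the other order in 3, too close to call in 58; this pair is one of those counted. With a further pair of the class in view, what the gap is in electronic energy serves as the estimate in free energy, and eight of ten stay within 1.0 kcal/mol of that; the barriers themselves move at least twice as far: 12.5 kcal/mol in the median against 0.5 kcal/mol; what is counted is what the change of the kind of energy does to a pair's gap, not the error of the harmonic treatment. Here the gap moves by 1.4 kcal/mol, which is beyond the allowance of 1.0 kcal/mol; the bromo member has the lower barrier in electronic energy and in free energy alike: the order holds.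

How often such an estimate holds was counted on some computed cases of the class; for further cases it may hold less often.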